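The question is how the step `C[C:1]#[CH:6].CCO[BH:8]OCC>>CCO[B:8](OCC)[C:1](C)=[CH2:6]` runs along its path, and how high its barrier stands. Start with the drawn structures. C1 is the inner carbon of the triple bond and carries the methyl group. C6 is the outer carbon of that bond and carries one hydrogen of its own. B8 carries two ethoxy groups, each joined through its oxygen, and H8 as its third substituent.

As drawn, from left to right, this step is a hydroboration of an alkyne by a free monomeric borane, boron and hydrogen adding to one side over four centres.

The two ends of the alkyne differ, so the drawing has to say which carbon takes which atom. On the right, B8 stands on C1 and the former H8 stands on C6. The methyl group stays on C1 and the ethoxy groups stay on B8, so C1 ends up with no hydrogen and C6 with two. C1-B8 and C6-H8 form, and B8-H8 breaks. C1-C6 is drawn triple on the left and double on the right.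

The structures leave open where the transition state lies on the path, how high it stands and how these bonds stand there. Two conventions come in here. What follows is electronic energy at B3LYP-D3(BJ)/def2-SVP in the gas phase, with each barrier counted from the complex of the two partners, wherever nothing else is named. The charges are IAO charges and the bond orders are of Wiberg's kind, in the IAO basis.

Where does the transition state lie? 49% of the stretch of the path in which the bonds change lies before the transition state. How far have the bond changes come there? Judged by how far the bond changes have come at the transition state, 36% on average (under 40% early, over 60% late), the transition state is early; the per cent of the stretch says where it lies on the way, which is another measure. What do C1-B8, C6-H8 and B8-H8 look like at that point? At 49% of the stretch of the path in which the bonds change, the electronic energy at B3LYP-D3(BJ)/def2-SVP in the gas phase is 37.7 kcal/mol above the complex of the two partners, with C1-B8 at 1.77 Å (bond order 0.54), C6-H8 at 1.67 Å (0.20), B8-H8 at 1.28 Å (0.66).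

Which of the two new bonds, C1-B8 or C6-H8, has come further at the transition state? At the transition state, C6-H8 is less advanced than C1-B8. And how do C1-B8 and B8-H8 compare there? At the transition state, C1-B8 is further along than B8-H8.

How high does the transition state stand? The climb comes out as a 37.7 kcal/mol barrier above the complex of the two partners, in electronic energy at B3LYP-D3(BJ)/def2-SVP in the gas phase, beside a 39.3 kcal/mol barrier above the complex of the two partners, in electronic energy at ωB97M-V/def2-TZVP//B3LYP-D3(BJ)/def2-SVP in the gas phase. The path runs in one stage.

Then the same bonds, C1-B8, C6-H8 and B8-H8, come up once more on the product side of the transition state. At 97% of the stretch of the path in which the bonds change, the electronic energy at B3LYP-D3(BJ)/def2-SVP in the gas phase is 1.5 kcal/mol below the complex of the two partners, with C1-B8 at 1.54 Å (bond order 0.90), C6-H8 at 1.11 Å (0.90), B8-H8 at 2.03 Å (0.04). At 97% of that stretch the path is not yet at its end: the energy there lies 39.9 kcal/mol above the minimum at the product end of the path. The calculation gives a reaction energy of -41.4 kcal/mol between the minima at the two ends of the path, in electronic energy at B3LYP-D3(BJ)/def2-SVP in the gas phase.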